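Reading the groups off the drawing, for my own later use: `C[C@@H:4]1[CH:2]=[C:9](Oc2ccccc2)[CH2:8][N:7]=[N:1]1>>C/[CH:4]=[CH:2]/[C:9](Oc1ccccc1)=[CH2:8].[N:7]#[N:1]`.

The step drawn here, read from left to right, is a retro-Diels-Alder loss of dinitrogen from a 3,6-dihydropyridazine to a diene.

C4 carries a methyl group and one hydrogen, and it is the stereocentre of the ring. C8 is a methylene carbon with two hydrogens and no other substituent. The phenoxy group sits on C9, the alkene carbon bonded to C8, while C2, the other alkene carbon, carries one hydrogen and is bonded to C4. The reactant is a six-membered ring of four carbons and two nitrogens, with N7 and N1 joined by a double bond; N1 is bonded to C4 and N7 to C8. Two bonds break, C4-N1 and C8-N7, and the two nitrogens leave as dinitrogen, with N7-N1 rising to a triple bond. C4-C2 rises to a double bond, drawn trans, with the methyl group on C4 across from C9. C9-C8 rises to a double bond, with C8 as the methylene end of the diene, and C2-C9 drops to a single bond.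

As its zero a barrier has the reactant at its lowest located minimum; one level serves throughout, B3LYP-D3(BJ)/def2-SVP, and the energies are electronic; nothing was optimised in a solvent model: the gas-phase geometries are kept, and the energy in such a model is computed on them as they are. This step's barrier stands at 10.6 kcal/mol in a conductor-like polarizable continuum model of acetonitrile and at 11.1 kcal/mol in the SMD (solvation model based on density) continuum model of acetonitrile, a shift of +0.5 kcal/mol with the change of model. With 345 steps of this class counted, the shifts centre on a median of +0.7 kcal/mol, with eight of ten inside +0.5 kcal/mol to +0.9 kcal/mol; this step belongs to those counted and lies at the lower edge of that span. If a further step of this class is in question, add 0.7 kcal/mol to the value in the conductor-like model of acetonitrile, and the result estimates that step's barrier in the SMD model of acetonitrile, in most cases within 0.2 kcal/mol (so far does the span reach from its median); the margin is on the shift alone, not on how true either model is. With this step's own numbers the rule reads 10.6 kcal/mol plus 0.7 kcal/mol, or 11.3 kcal/mol; computed in the SMD model of acetonitrile, the barrier is 11.1 kcal/mol, a distance of 0.2 kcal/mol, inside the margin; had nothing been added, 0.5 kcal/mol would lie between the two.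

How often such an estimate holds was counted on some computed cases of the class; for further cases it may hold less often.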